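Every bond stays in place across this step, and a single drawing serves for both ends: `[CH:2]1([CH2:6][CH2:7][CH2:5][CH2:3][CH2:1]1)/[C:4](=C\Cn1oc(=O)[nH]c1=O)c1cccc(c1)OCc1nc(oc1C)-c1ccc(cc1)C(F)(F)F`. OrbMol v2 (a neural network potential) provided coordinates and energies. The atoms in motion belong to the saturated carbon ring C2-C6-C7-C5-C3-C1, which is joined to the rest of the molecule through the bond C2-C4. The motion is a cyclohexane ring passing out of its chair. Of the ring atoms, C2 alone carries a group other than hydrogen. Beside the ring, C4 bears a benzene ring and forms an alkene bond to a carbon that leads, through a methylene, to a nitrogen of an oxadiazolidinedione ring. The benzene ring holds, at its meta position, an ether oxygen, and a methylene links that oxygen to a methyl-substituted oxazole carrying a para-trifluoromethylphenyl group. The drawing leaves several matters open. Where does C4 stand on the ring at the start? What form does the ring reach at the end of the step? How does its puckering develop along the way? What energy separates the three points? In the chair, C4 on C2 is equatorial. The ring starts as a chair and finishes as a twist-boat. The ring's puckering amplitude goes from 0.57 Å in the chair to 0.59 Å at the saddle and to 0.79 Å in the twist-boat. The measure is gas-phase electronic energy, from the starting minimum. The ring passes through a saddle point 10.2 kcal/mol above the start. The barrier belongs to a single initial conformer. Counted from the start, the final form is 5.4 kcal/mol higher. These values leave 4.8 kcal/mol for the reverse step. The potential imitates ωB97M-V in def2-TZVPD. Throughout the step, C4 remains attached to C2, and the alkene, the benzene ring and both heterocycles keep their connections. The opposite chair lies beyond this step and was left out.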